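In `CC(C)C(C)(C)[S@@H+:5][SiH2-:9]>>CC(C)C(C)(C)[S:5][SiH3:9]`, the bond Si9-H5 has to form and the bond S5-H5 has to break. As drawn, from left to right, this step is a shift of a hydrogen from sulfur to silicon in the Lewis adduct of a silylene with a single thiol molecule, the second half of the insertion into the S-H bond, computed in the gas phase. As drawn, S5 holds three partners: H5, Si9 and a saturated carbon that bears two methyl groups and an isopropyl group. Si9 holds two further hydrogens besides its bond to S5. The drawing puts a formal positive charge on S5 and a formal negative charge on Si9, and the product carries neither charge. Si9-S5 is drawn as a single bond on both sides, and H5 moves between these two bonded atoms.

Several things stay open. How long are the two bonds at the saddle point? Has one of them come further than the other? Where between reactant and product does that point lie? And what becomes of the drawn charges?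

The path runs between S5-H5 at 1.35 Å at the reactant end of the path and Si9-H5 at 1.49 Å at the product end of the path. The optimised saddle point has 1.65 Å for Si9-H5 and 1.64 Å for S5-H5 at the transition state. Following each bond along the path takes a measure of its progress: the bond orders are of Wiberg's kind, in the IAO basis and the charges are IAO charges, at B3LYP-D3(BJ)/def2-SVP. The transition state carries a bond order of 0.55 for Si9-H5 at the transition state and a bond order of 0.43 for S5-H5. The link between sulfur and silicon stands at a bond order of 0.81 for Si9-S5. In terms of progress, Si9-H5 has made 60% of its change in bond order, and S5-H5 has made 59% of its change in bond order. At the transition state, Si9-H5 and S5-H5 are about equally far along, with a synchronicity of 0.99 at the transition state. The saddle point is central, and the path has a single stage. The motion across this point is a mode with a single imaginary frequency of 926i cm-1, and S5-H5 makes up 69% of the stretching of the two forming and breaking bonds in the imaginary mode.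

What of the charges drawn on S5 and Si9? The calculation starts from S5 with a charge of 0.17 e at the reactant end of the path and Si9 with a charge of -0.08 e. The saddle point has S5 with a charge of -0.08 e at the transition state and Si9 with a charge of 0.16 e. The moving hydrogen appears as H5 with a charge of 0.10 e at the reactant end of the path and as H5 with a charge of 0.06 e at the transition state.

How high is the climb to this point, and where does the step end? For the energies, unless something else is named, barriers are counted from the minimum at the reactant end of the path and given in electronic energy, in the gas phase, at ωB97M-V/def2-TZVP//B3LYP-D3(BJ)/def2-SVP. The climb comes out as a barrier that comes to 21.0 kcal/mol in electronic energy above the minimum at the reactant end of the path at ωB97M-V/def2-TZVP//B3LYP-D3(BJ)/def2-SVP in the gas phase. The step closes with a reaction energy that comes to -43.6 kcal/mol in electronic energy between the minima at the two ends of the path at ωB97M-V/def2-TZVP//B3LYP-D3(BJ)/def2-SVP in the gas phase.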